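Which bonds change in this step, and how far is its barrier corrected?

Take the step as drawn: `C[N:6](C#N)[O:2][CH3:1]>>C[N+:6](C#N)([O-:2])[CH3:1]`. In the reactant, N6 bears three groups: a methyl group, a cyano group and the oxygen O2. The reacting carbon C1 is a methyl carbon with three hydrogens, and its one bond to a non-hydrogen atom runs to O2, which gives N6 a methoxy group. What changes in this step is this: a carbon-nitrogen bond forms and a carbon-oxygen bond breaks; the class of this step holds steps that start from one molecule, taken from two public data sets and computed anew, that share one pattern of such changes with it. For the class it counts which bonds change and which of them share an atom, nothing else in the molecule; no member has more than 10 non-hydrogen atoms.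

The reacting atoms form a chain in the reactant, with O2 between C1 and N6, and the methyl carbon C1 is the atom that changes partners. C1-O2 breaks and C1-N6 forms in the same step. O2 and N6 are direct neighbours in the drawing, so C1 ends on the atom next to the one that held it. The cyano group stands on N6, the atom that receives C1. The product has two methyl groups on N6. With four bonds, N6 bears a formal positive charge, and O2, with a single bond, bears a formal negative charge. Reactant and product contain the same atoms, and each is one molecule with no overall charge.

The two barriers are taken from the minimum at the reactant end of the path; one level serves throughout, B3LYP-D3(BJ)/def2-SVP in the gas phase, for geometries and harmonic frequencies too; in this class one molecule passes through the saddle point. The zero-point energy is the vibrational energy left at absolute zero; the saddle point's share less the starting point's is added to the electronic barrier. The electronic barrier of this step, 80.1 kcal/mol, becomes 78.1 kcal/mol with zero-point energy: the correction amounts to -2.0 kcal/mol. Counted over 111 of the class's steps, the correction has a median of -1.9 kcal/mol; the middle four fifths reach from -2.2 kcal/mol to -1.4 kcal/mol; the step told here lies inside that range. A margin of 0.5 kcal/mol around the electronic barrier less 1.9 kcal/mol took in at least four in five of these steps: keep it for a further step. Checked on this step itself: 78.2 kcal/mol from the rule, 78.1 kcal/mol from the calculation, a distance of 0.1 kcal/mol, inside the margin.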